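In `[CH:7]#[N+:9][CH2-:2]` a methine carbon C7 and a methylene carbon C2 sit on either side of N9, which is drawn with the positive formal charge, while C2 carries the negative one. In `C[C:8](C)=[CH:6]C#N` the double-bond carbon C8 bears two methyl groups, and its neighbour C6 bears one hydrogen and the cyano group. C7-C8 forms and C2-C6 forms in the same step, C8-C6 drops to a single bond, and C7-N9 drops to a double bond. The product `CC1(C)C=NC[C@@H]1C#N` is a five-membered ring.

The forecaster reasoned that the frontier orbitals of an electron-rich dipole and a cyano-bearing alkene are well paired, so that the intrinsic barrier should be low. It reasoned further that the two methyl groups on C8 would hamper the approach of C7 and make the alkene a weaker electrophile, so that the barrier should lie somewhat above that of an unsubstituted pair. For the reaction energy the forecaster argued that trading a pi bond and a charge-separated dipole for two new carbon-carbon sigma bonds should release a great deal of energy, and that the quaternary centre would trim the gain.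

Throughout, energies are given in electronic energy at ωB97M-V/def2-TZVP//B3LYP-D3(BJ)/def2-SVP in the gas phase, unless something else is named, and a barrier is counted from the separated molecules. The saddle point stands at a barrier in electronic energy above the separated molecules at ωB97M-V/def2-TZVP//B3LYP-D3(BJ)/def2-SVP in the gas phase that comes to 5.7 kcal/mol. On this height, the blind forecast of 9.0 kcal/mol for the barrier in electronic energy above the separated molecules at ωB97M-V/def2-TZVP//B3LYP-D3(BJ)/def2-SVP in the gas phase came out 3.3 kcal/mol too high. Across the whole step the calculation finds a -71.3 kcal/mol reaction energy in electronic energy between the separate, relaxed molecules of the two sides at ωB97M-V/def2-TZVP//B3LYP-D3(BJ)/def2-SVP in the gas phase. The blind forecast of -52.0 kcal/mol for the reaction energy in electronic energy between the separate, relaxed molecules of the two sides at ωB97M-V/def2-TZVP//B3LYP-D3(BJ)/def2-SVP in the gas phase came out 19.3 kcal/mol too high.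

The same saddle point carries other numbers once the kind of energy is changed. With vibrations included, going from electronic energy to electronic energy with zero-point energy at B3LYP-D3(BJ)/def2-SVP in the gas phase raises the barrier, counted from the separated molecules, by 1.5 kcal/mol. The enthalpy of activation is the difference in heat content between the transition state and its reference, that is, electronic energy plus zero-point and thermal terms. For this step, going from electronic energy to enthalpy at B3LYP-D3(BJ)/def2-SVP in the gas phase moves the barrier, counted from the separated molecules, by 0.8 kcal/mol, which counts as about the same. The next kind is the free energy: going from electronic energy to free energy (harmonic, 1 atm) at B3LYP-D3(BJ)/def2-SVP in the gas phase raises the barrier, counted from the separated molecules, by 13.5 kcal/mol. With the low modes treated after Grimme, going from electronic energy to free energy (low modes after Grimme, 1 atm) at B3LYP-D3(BJ)/def2-SVP in the gas phase raises the barrier, counted from the separated molecules, by 13.8 kcal/mol. Changing the standard state leads to a barrier in free energy (harmonic, 1 M) above the separated molecules at ωB97M-V/def2-TZVP//B3LYP-D3(BJ)/def2-SVP in the gas phase that comes to 17.3 kcal/mol.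

The starting point of the count is the remaining choice. The two partners form a complex on their way to the saddle point, and from it the calculation yields a barrier in electronic energy above the complex of the two partners at ωB97M-V/def2-TZVP//B3LYP-D3(BJ)/def2-SVP in the gas phase that comes to 11.0 kcal/mol. At the level of the geometries, counted from the complex of the two partners the barrier in electronic energy at B3LYP-D3(BJ)/def2-SVP in the gas phase is 6.2 kcal/mol higher than counted from the separated molecules. One caution: in a basis of this size each partner borrows the other's basis functions once the two are close, which lowers the complex and the transition state by a few kcal/mol against the separated molecules (basis-set superposition).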